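The formyl member: `c1ccc([N+:7](=[CH2:4])[O-:8])cc1.O=C[CH:2]=[CH2:5]>>O=C[C@@H:2]1[O:8][N:7](c2ccccc2)[CH2:4][CH2:5]1`

The nitro member: `c1ccc([N+:7](=[CH2:4])[O-:8])cc1.O=[N+]([O-])[CH:2]=[CH2:5]>>O=[N+]([O-])[C@H:2]1[O:8][N:7](c2ccccc2)[CH2:4][CH2:5]1`

The two reactions shown share their class: either one, taken from left to right as drawn, is a 1,3-dipolar cycloaddition of a nitrone to an alkene.

The single change between the two reactions is the group on C2: the formyl member carries a formyl group there, the nitro member a nitro group. On the left-hand side of each stand two molecules. One is the same nitrone in both members, with a phenyl group on N7, a double bond between N7 and the methylene carbon C4, and O8 on N7; N7 carries the positive formal charge and O8 the negative one. The other is the alkene, whose double bond joins C2 to the methylene carbon C5. On the right-hand side of each stands one molecule, a ring of five atoms in the sequence O8, N7, C4, C5, C2. Two bonds are new there: C4-C5 forms, and O8-C2 forms. C4-N7 drops to a single bond and C5-C2 drops to a single bond, and the formal charges on N7 and O8 are gone. No bond between two atoms is gone altogether. The formyl group or the nitro group sits on C2 on both sides: on the left on an alkene carbon, on the right on the ring carbon bonded to O8 and C5, an atom whose bonds change.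

Reaction energies are ranked with their signs, the more negative being the lower, and not ranked at 1.0 kcal/mol or less apart; either member's reaction energy is a difference between the separate, relaxed molecules of the two sides: right-hand side less left-hand side; neither the kind of energy nor the medium changes: each number is an electronic reaction energy in the gas phase; the structures of reactants and products were optimised once, at B3LYP-D3(BJ)/def2-SVP, and both levels use them. The reaction energies at B3LYP/def2-SVP are -28.9 kcal/mol (the formyl member) and -33.7 kcal/mol (the nitro member); the two differ by 4.8 kcal/mol, with the nitro member the lower. The formyl member has a reaction energy of -34.4 kcal/mol at B3LYP-D3(BJ)/def2-SVP, the nitro member one of -39.9 kcal/mol: a difference of 5.5 kcal/mol, and the nitro member lies lower. The nitro member's reaction energy less the formyl member's equals the energy of an exchange on paper, in which the nitro member's reaction runs forwards and the formyl member's backwards. Between B3LYP/def2-SVP and B3LYP-D3(BJ)/def2-SVP the shifts in reaction energy are -5.5 kcal/mol for the formyl member, -6.2 kcal/mol for the nitro member; the difference was -4.8 kcal/mol and becomes -5.5 kcal/mol: a change of 0.7 kcal/mol. In this class, where 286 pairs of 353 reactions are counted, one reaction energy shifts by 6.9 kcal/mol and a pair's difference by 0.7 kcal/mol (median sizes); in eight pairs out of ten the difference changes by 1.4 kcal/mol at most; 188 pairs can be ranked at B3LYP/def2-SVP, and at B3LYP-D3(BJ)/def2-SVP the ranking is unchanged in 165, reversed in 2 and lost, as too close, in 21; that count includes this pair. For a pair of the class that was not counted, take the difference at B3LYP-D3(BJ)/def2-SVP to be its value at B3LYP/def2-SVP: within 1.4 kcal/mol of that value eight times out of ten; in 165 of the 188 ranked pairs the lower member stays the same; single reaction energies are shifted at least twice as much, 6.9 kcal/mol against 0.7 kcal/mol in the median; agreement between the two settings is counted; the accuracy of either level is a separate matter. Held against that rule, this pair's difference changes by 0.7 kcal/mol, within the rule's 1.4 kcal/mol; and the nitro member keeps the lower reaction energy from B3LYP/def2-SVP to B3LYP-D3(BJ)/def2-SVP.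

How often such an estimate holds was counted on some computed cases of the class; for further cases it may hold less often.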